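`C[C@]1(C2CC2)C[C@H:2]2[N:4]=[N:1][C@:8]1(C)[N:9]=[N:5]2`

Start with what the drawing itself allows, and nothing more. C8 carries a methyl group and is bonded to a ring carbon that bears a second methyl group and a cyclopropyl group. C2 carries one hydrogen and is bonded to a methylene carbon, and that methylene carbon is bonded to the same ring carbon. Two azo bridges also span C2 and C8: one runs through N4 and N1, the other through N5 and N9. The step as drawn is `C[C@]1(C2CC2)C[C@H:2]2[N:4]=[N:1][C@:8]1(C)[N:9]=[N:5]2>>C[C@]1(C2CC2)C[CH:2]=[N:4][N:1]=[C:8]1C.[N:5]#[N:9]`.

As drawn, from left to right, this step is a retro-Diels-Alder loss of dinitrogen from the bicyclic adduct of an azine and an alkene.

Set the two sides against each other. C8-N9 and N5-C2 break, and N9-N5 rises to a triple bond and leaves as dinitrogen. C8-N1 and C2-N4 rise to double bonds, and N4-N1 drops to a single bond.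

What could be claimed from the structures alone? The forecaster reasoned that the new triple bond and the conjugated product would give a very large driving force. The step should be easy to cross and the transition state should lie early, with both breaking bonds only moderately stretched. The forecaster guessed a definite figure for the barrier. The path was expected to run in one stage with no intermediate. The forecaster reasoned that a more substituted carbon would better carry the electron deficiency of a lengthening bond. C8-N9 should then stretch ahead of N5-C2.

Those are claims, and each one needs testing. The level is B3LYP-D3(BJ)/def2-SVP in the gas phase and the energies are given in electronic energy, unless something else is named; a barrier is counted from the minimum at the reactant end of the path. Bond orders are Wiberg bond orders in the IAO basis and charges are IAO charges.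

Where on the path does the transition state lie? The transition state comes at 30% of the stretch of the path in which the bonds change. What do C8-N9 and N5-C2 measure at that spot? 30% into the stretch of the path in which the bonds change, the electronic energy at B3LYP-D3(BJ)/def2-SVP in the gas phase stands at 9.8 kcal/mol above the minimum at the reactant end of the path; C8-N9 is 1.83 Å long (bond order 0.55), N5-C2 is 1.80 Å long (0.57).

How high is that summit? One answer is a 12.6 kcal/mol barrier in electronic energy above the minimum at the reactant end of the path at ωB97M-V/def2-TZVP//B3LYP-D3(BJ)/def2-SVP in the gas phase. The other answer is a 9.8 kcal/mol barrier in electronic energy above the minimum at the reactant end of the path at B3LYP-D3(BJ)/def2-SVP in the gas phase. The blind forecast of 15.0 kcal/mol for the barrier in electronic energy above the minimum at the reactant end of the path at B3LYP-D3(BJ)/def2-SVP in the gas phase lies 5.2 kcal/mol over the calculated value.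

Are the two breaking bonds at the same stage at the summit? C8-N9 and N5-C2 are about equally far along at the transition state. In what sequence do C8-N9 and N5-C2 change? The blind forecast that C8-N9 would change before N5-C2 along the path does not hold: along the path C8-N9 and N5-C2 change together. And how far have the bonds come at the transition state? The blind forecast that the transition state would be early does not hold: judged by how far the bond changes have come at the transition state, 42% on average (under 40% early, over 60% late), the transition state is central; the per cent of the stretch says where it lies on the way, which is another measure. How many stages does the path have? The blind forecast that the path would run in one stage holds: along the path the bonds change in one stage.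

What is left of C8-N9 and N5-C2 towards the close of the stretch? 96% into the stretch of the path in which the bonds change, the electronic energy at B3LYP-D3(BJ)/def2-SVP in the gas phase stands at 18.9 kcal/mol below the minimum at the reactant end of the path; C8-N9 is 2.40 Å long (bond order 0.06), N5-C2 is 2.48 Å long (0.05). The point at 96% of that stretch is not the path's end: its energy stands 16.2 kcal/mol above the minimum at the product end of the path. The calculation gives a -35.1 kcal/mol reaction energy in electronic energy between the minima at the two ends of the path at B3LYP-D3(BJ)/def2-SVP in the gas phase.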